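What happens when this ketene meets this aldehyde, and how high is the barrier of that step? Let us begin with the groups that sit on the reacting atoms, reading them from the reaction as drawn: `CS[CH:9]=[C:7]=O.CC(C)[CH:8]=[O:4]>>CS[C@H:9]1[C:7](=O)[O:4][C@H:8]1C(C)C`. As drawn, from left to right, this step is a [2+2] cycloaddition of a ketene with a carbonyl compound to a beta-lactone.

Take the ketene. C9 bears a methylsulfanyl group, attached through its sulfur, and one hydrogen, and it is doubly bonded to C7. C7 is the central carbon of the ketene: it carries no hydrogen and no substituent, only the double bond to C9 and a double bond to its own oxygen.

Now the aldehyde. C8 is its carbonyl carbon, doubly bonded to O4. C8 also bears one hydrogen and an isopropyl group, joined to C8 through the branching carbon of that group. O4 bears nothing else.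

Each partner offers one double bond: C9-C7 in the ketene and C8-O4 in the aldehyde. The step joins their ends crosswise. C9-C8 forms, a new carbon-carbon bond between the sulfur-bearing carbon and the carbonyl carbon of the aldehyde. C7-O4 forms, a new carbon-oxygen bond between the central ketene carbon and the aldehyde oxygen. Two bonds form and none breaks. C9-C7 drops to a single bond, and C8-O4 drops to a single bond. The oxygen on C7 stays doubly bonded to C7 throughout.

What is new in the product is a four-membered ring of C9, C7, O4 and C8. In it C9 keeps the methylsulfanyl group and its hydrogen, C8 keeps the isopropyl group and its hydrogen, and the drawing gives C9 and C8 each a defined configuration.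

Electronic energies in the gas phase, barriers from the separated molecules; both levels on geometries from B3LYP-D3(BJ)/def2-SVP. This step's barrier is 23.1 kcal/mol at M06-2X/def2-TZVP and 22.5 kcal/mol at ωB97M-V/def2-TZVP: it moves by -0.6 kcal/mol. The class's own record, 357 steps computed alike: a median move of -0.9 kcal/mol, eight of ten from -1.3 kcal/mol to 0.0 kcal/mol: this step lies inside that span. The barrier at M06-2X/def2-TZVP with the class's median added came within 0.9 kcal/mol of the barrier at ωB97M-V/def2-TZVP in eight of ten or more of these steps: allow for as much on a next step of the class. For this step the sum is 22.2 kcal/mol and the barrier at ωB97M-V/def2-TZVP 22.5 kcal/mol: 0.3 kcal/mol apart, within the allowance.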